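`C[Si](C)(C)O[C:9](=[CH2:3])[N-:6][N+:7]#[C:4]C`

As drawn, a methyl group sits on C4, a trimethylsilyloxy group sits on C9, and C3 is a methylene end with two hydrogens: `C[Si](C)(C)O[C:9](=[CH2:3])[N-:6][N+:7]#[C:4]C>>C[Si](C)(C)O[C:9]1=[N:6][N:7]=[C:4](C)[CH2:3]1`. As drawn, from left to right, this step is a 1,5-electrocyclisation of an N-vinyl nitrile imine.

What is the molecule on the left? It is an open chain: C3 is double-bonded to C9, C9 is singly bonded to N6, N6 is singly bonded to N7, and N7 is triply bonded to C4. N6 carries a formal negative charge and N7 a formal positive one, and the molecule as a whole is neutral.

What is the molecule on the right? It is a five-membered ring of C9, N6, N7, C4 and C3, with no formal charge on any atom. The methylene carbon C3 links C4 and C9 within this ring.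

Which bonds are new on the product side? C4-C3 forms, and this single bond closes the ring. N6-C9 rises to a double bond.

Which bonds are gone? No link between two atoms is lost as drawn. C9-C3 drops to a single bond, and C4-N7, triple on the left, is double on the right.

Only the level of the energy changes: the geometries are those of B3LYP-D3(BJ)/def2-SVP; all energies are electronic energies in the gas phase; by reaction energy is meant the difference between the reactant and the product, each at its lowest located minimum. At B3LYP/def2-SVP this step's reaction energy is -42.9 kcal/mol; at B3LYP-D3(BJ)/def2-SVP it is -43.8 kcal/mol; that is a shift of -0.9 kcal/mol. Over 133 counted steps of this class, the same change of level shifts the reaction energy by -1.5 kcal/mol in the median, by -2.1 kcal/mol to -0.7 kcal/mol in eight of ten; this step, one of those counted, lies inside that span. On a further step of the class, the estimate of the reaction energy at B3LYP-D3(BJ)/def2-SVP is the value at B3LYP/def2-SVP less 1.5 kcal/mol, give or take 0.8 kcal/mol, that span's farthest reach from its median; such a margin covers the move from one level to the other and says nothing of the error left at the second. On this step: -42.9 kcal/mol less 1.5 kcal/mol gives -44.4 kcal/mol, where B3LYP-D3(BJ)/def2-SVP gives -43.8 kcal/mol, a gap of 0.6 kcal/mol, inside the margin. B3LYP-D3(BJ)/def2-SVP puts this step's reaction energy too high: on the same geometries ωB97M-V/def2-TZVP gives -54.1 kcal/mol.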